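Question: for the fragmentation `C=[N:3][CH:2](C)[NH:9]C=O>>C/[C-:2]=[NH+:9]/C=O.C=[NH:3]`, how high is the barrier at each of the levels applied to the same stationary points?

Answer. Start with the reactant `C=[N:3][CH:2](C)[NH:9]C=O`. The carbon C2 is the centre of everything. It carries four different partners: a methyl group, the hydrogen H2, the imine nitrogen N3 and the amide nitrogen N9. N3 is doubly bonded to a terminal methylene group and has no hydrogen of its own. N9 bears one hydrogen and a formyl group.

The products say what has to happen. In `C=[NH:3]` the nitrogen N3 has acquired H2, and it is no longer attached to C2. So N3-H2 forms, while C2-H2 breaks and C2-N3 breaks. The other fragment, `C/[C-:2]=[NH+:9]/C=O`, keeps the methyl group on C2 and the formyl group on N9. It is drawn with a negative formal charge on C2 and a positive formal charge on N9. Between these two atoms the drawing now has a double bond, so C2-N9 rises to a double bond.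

H2 moves from C2 to the atom right next to it. At the saddle point the reacting atoms C2, N3 and H2 therefore form a three-membered ring, and C2-N9 lies outside that ring.

The saddle point and the minima on both sides were optimised at B3LYP-D3(BJ)/def2-SVP. The other levels enter as single points on these structures. Two things are open. How high is the barrier at each level? And what reaction energy goes with it?

First the convention: what follows is electronic energy at B3LYP-D3(BJ)/def2-SVP in the gas phase wherever nothing else is named, with each barrier counted from the minimum at the reactant end of the path.

For the barriers, with the saddle point and the minima on both sides kept as optimised at B3LYP-D3(BJ)/def2-SVP, the barrier in electronic energy above the minimum at the reactant end of the path in the gas phase comes to 72.3 kcal/mol at B3LYP-D3(BJ)/def2-SVP, 72.4 kcal/mol at B3LYP/def2-SVP and 78.7 kcal/mol at ωB97M-V/def2-TZVP.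

The reaction energies come next, in the same order of levels. The geometry's own level yields a 63.8 kcal/mol reaction energy in electronic energy between the minima at the two ends of the path at B3LYP-D3(BJ)/def2-SVP in the gas phase. With the dispersion term left out, the computed value is a 61.2 kcal/mol reaction energy in electronic energy between the minima at the two ends of the path at B3LYP/def2-SVP//B3LYP-D3(BJ)/def2-SVP in the gas phase. The third level returns a 62.0 kcal/mol reaction energy in electronic energy between the minima at the two ends of the path at ωB97M-V/def2-TZVP//B3LYP-D3(BJ)/def2-SVP in the gas phase.

Now the shifts of the barrier against the geometry's own level. As for dispersion, at B3LYP-D3(BJ)/def2-SVP, in electronic energy, the D3(BJ) dispersion term moves the barrier, counted from the minimum at the reactant end of the path, by 0.1 kcal/mol, which counts as about the same. As for the third level, in electronic energy in the gas phase, the change from B3LYP-D3(BJ)/def2-SVP to ωB97M-V/def2-TZVP//B3LYP-D3(BJ)/def2-SVP raises the barrier, counted from the minimum at the reactant end of the path, by 6.4 kcal/mol.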